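Notes to self, the step as drawn: `N#C[c:3]1[cH:4][cH:7]o[cH:1]1.CO/[CH:8]=[CH:5]/C#N>>CO[C@H:8]1[C@@H:1]2O[C@@H:7]([CH:4]=[C:3]2C#N)[C@@H:5]1C#N`.

The forecaster reasoned from polarity at once, but had it backwards: it took the cyano group on C5 to make C5 the electrophilic end of the alkene, and the methoxy group on C8 to make C8 the less electrophilic end, when in fact these groups make C8 the electrophilic end and C5 the nucleophilic one.

The step drawn here, read from left to right, is a Diels-Alder reaction. Partner A is `N#C[c:3]1[cH:4][cH:7]o[cH:1]1`, which bears C1, C3, C4 and C7, and partner B is `CO/[CH:8]=[CH:5]/C#N`, which bears C5 and C8.

From the drawing alone: in partner A the ring oxygen is flanked by C1 and C7, the cyano group sits on C3, and C4 links C3 to C7. Partner B carries the methoxy group on C8 and the cyano group on C5. Two bonds form, C7-C5 and C1-C8, and the oxygen ends up as a bridge across a new six-membered carbon ring. In the drawn product C5-C8 has dropped to a single bond, C7-C4 and C3-C1 have dropped to single bonds, and C4-C3 has risen to a double bond. This is the exo path.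

Back to the forecast. The forecaster reasoned that the cyano group on C3 would drain density from the ring, most strongly from the neighbouring C1. It concluded that C7 should be the better nucleophilic end. On its mistaken view of the alkene, the natural match would then be C7 attacking C5. The forecaster expected C7-C5 to be close to a normal partly formed carbon-carbon bond. C1-C8 would join what the forecaster took for the two weaker ends and should stay considerably longer.

Next the height of the barrier. The forecaster argued that partner A would be a reluctant diene. It would have to give up its ring stabilization, and its cyano group should make it a poorer donor. The mix of one donor-bearing and one acceptor-bearing carbon on partner B was not expected to make up for that fully. Two molecules combining should also cost entropy. The forecaster judged the barrier from these costs.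

Last, the look of the transition state. The forecaster judged that it would be central. It reasoned that the lost ring stabilization and the one developed bond would place it neither very early nor very late.

Now for what the calculation has. The level is PBE0-D3(BJ)/def2-TZVP//B3LYP-D3(BJ)/def2-SVP in the gas phase, the energies are given in free energy (harmonic, 1 M) and a barrier is counted from the separated molecules, unless something else is named. The step as a whole carries a reaction energy that comes to 7.8 kcal/mol between the separate, relaxed molecules of the two sides, in free energy (harmonic, 1 M) at PBE0-D3(BJ)/def2-TZVP//B3LYP-D3(BJ)/def2-SVP in the gas phase.

The climb to the saddle point comes next. One set of structures, the saddle point and the minima on both sides as optimised at B3LYP-D3(BJ)/def2-SVP, gives a barrier in free energy (harmonic, 1 M) above the separated molecules in the gas phase of 34.9 kcal/mol at B3LYP-D3(BJ)/def2-SVP, 38.6 kcal/mol at B3LYP-D3(BJ)/def2-TZVP, 38.6 kcal/mol at M06-2X/def2-TZVP, 38.0 kcal/mol at ωB97M-V/def2-TZVP and 34.3 kcal/mol at PBE0-D3(BJ)/def2-TZVP. The blind forecast of 30.0 kcal/mol for the barrier in free energy (harmonic, 1 M) above the separated molecules at PBE0-D3(BJ)/def2-TZVP//B3LYP-D3(BJ)/def2-SVP in the gas phase lies 4.3 kcal/mol under the calculated value.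

That saddle point has a single imaginary frequency of 551i cm-1. Along the path the bonds change in one stage.

Now the geometry. The optimised structure has C7-C5 measuring 2.20 Å at the transition state. The forecast of 2.10 Å for C7-C5 is 0.10 Å shorter than the calculated value and counts as a hit. The other new bond comes out with C1-C8 measuring 2.01 Å. The forecast of 2.52 Å for C1-C8 is 0.51 Å longer than the calculated value. For reference, the path ends with C7-C5 measuring 1.58 Å at the product end of the path and C1-C8 measuring 1.58 Å. The motion across the saddle divides up as well: of the stretching of the two forming bonds in the imaginary mode, C7-C5 makes up 37%.

How far have the bonds come? Bond orders are Wiberg bond orders in the IAO basis and charges are IAO charges, at B3LYP-D3(BJ)/def2-SVP. The two new bonds show a bond order of 0.38 for C7-C5 at the transition state and a bond order of 0.50 for C1-C8. The old framework shows a bond order of 1.30 for C7-C4, a bond order of 1.17 for C3-C1 and a bond order of 1.28 for C5-C8. Across the remaining ring bond the structure has a bond order of 1.49 for C4-C3. Bond by bond, C7-C5 has covered 41% of the way to its product bond order, and C1-C8 has covered 54% of the way to its product bond order. On average the two forming bonds stand at 48% of their change in bond order. The calculation also assigns a synchronicity of 0.86 at the transition state.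

On the electron count, partner A has given up 0.08 e of charge at the transition state, and partner B has taken up 0.08 e of charge at the transition state. On the orbital side, the gap from the HOMO of partner B to the LUMO of partner A at B3LYP-D3(BJ)/def2-SVP, 5.7 eV, is smaller than the gap from the HOMO of partner A to the LUMO of partner B at B3LYP-D3(BJ)/def2-SVP, 6.1 eV.

The blind forecast that the transition state would be central holds: this is a central transition state.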